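`CO[C:5]([CH:9]=[CH2:1])=[CH2:7].O=[N+]([O-])/[CH:8]=[CH:4]/C(F)(F)F`

Both reactions share one partner, `O=[N+]([O-])/[CH:8]=[CH:4]/C(F)(F)F`, with a nitro group on C8 and a trifluoromethyl group on C4. Both also share the carbon chain C7, C5, C9, C1 of the other partner. The methoxy reaction as drawn is `CO[C:5]([CH:9]=[CH2:1])=[CH2:7].O=[N+]([O-])/[CH:8]=[CH:4]/C(F)(F)F>>CO[C:5]1=[CH:9][CH2:1][C@H:4](C(F)(F)F)[C@@H:8]([N+](=O)[O-])[CH2:7]1`. In each reaction C1-C4 and C7-C8 form. C9-C5 rises to a double bond, while C1-C9, C5-C7 and C4-C8 each drop to a single bond. The ring drawn in the product has six atoms.

What differs between the two? The methoxy member starts from `[CH2:1]=[CH:9][C:5](=[CH2:7])OC` and the methyl member from `[CH2:1]=[CH:9][C:5](=[CH2:7])C`. The varied group sits on C5. C5 forms no new bond of its own, but it is bonded directly to C7, an end of C7-C8, while C1 lies two bonds away from it. This leaves three questions open. What happens to the barrier? Does the change reach C7-C8, C1-C4, or both? What happens at C7 itself?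

How high is the barrier in each member? Unless something else is named, barriers are counted from the separated molecules and given in electronic energy, in the gas phase, at ωB97M-V/def2-TZVP//B3LYP-D3(BJ)/def2-SVP. In the calculation, going from the methyl member to the methoxy member raises the barrier in electronic energy above the separated molecules at ωB97M-V/def2-TZVP//B3LYP-D3(BJ)/def2-SVP in the gas phase by 1.2 kcal/mol, from 11.1 kcal/mol to 12.3 kcal/mol.

What do the transition states look like? Both are endo in the calculation, with the reacting atoms in a ring of six. By bond order is meant the Wiberg bond order in the IAO basis, by charge the IAO charge, at B3LYP-D3(BJ)/def2-SVP. The transition state is early in both members.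

The varied group stands next to C7. The bond to ask about then is C7-C8: how long is it in each member? C7-C8 at the transition state of the methyl member, 2.36 Å, is longer than that bond at the transition state of the methoxy member, 2.30 Å.

How do the two new bonds compare within each transition state? C7-C8 at the transition state of the methyl member, 2.36 Å, is longer than C1-C4, 2.21 Å. In the other member, C1-C4 at the transition state of the methoxy member, 2.22 Å, is shorter than C7-C8, 2.30 Å.

And what of C1-C4 and the atoms around the reacting ends? The two members are about the same in the C1-C4 distance, the charge on C1, the charge on C4 and the charge on C8, all at the transition state.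

Where does each reaction end? The reaction energy in electronic energy between the separate, relaxed molecules of the two sides at ωB97M-V/def2-TZVP//B3LYP-D3(BJ)/def2-SVP in the gas phase for the methyl member, -55.7 kcal/mol, and that for the methoxy member, -55.0 kcal/mol, are about the same.

A second pair of barriers comes from the method behind the geometries: the barrier in electronic energy above the separated molecules at B3LYP-D3(BJ)/def2-SVP in the gas phase for the methyl member, 2.9 kcal/mol, and that for the methoxy member, 3.5 kcal/mol, are about the same.

That leaves C7, the atom beside the varied group. What charge does it carry? The charge on C7 at the transition state of the methyl member, -0.25 e, is more positive than that at the transition state of the methoxy member, -0.32 e.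

Does the barrier go with the charge on C7 in this pair?

In this pair the lower barrier in electronic energy above the separated molecules at ωB97M-V/def2-TZVP//B3LYP-D3(BJ)/def2-SVP in the gas phase goes with the less negative charge on C7 at the transition state.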